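Start with what sits on the reacting atoms. In `O=[N+]([O-])c1ccc([C:7]#[N+:6][O-:1])cc1` the carbon C7 is joined by a triple bond to N6, and N6 carries O1, with a formal plus on that nitrogen and a formal minus on that oxygen. C7 also bears a benzene ring with a nitro group in the para position. In `[CH2:9]=[CH:2]COC` the double bond joins C2 and C9. C2 carries the methoxymethyl group and one hydrogen, and C9 is a bare terminal methylene. Both partners therefore have two distinct reacting ends: C7 carries the aryl ring and O1 has no further group, while C2 carries the ether side chain and C9 carries only hydrogens.

Which bonds can form? The three atoms O1, N6 and C7 can join the alkene in two ways. On the path named substituted carbon at oxygen, C7-C9 forms and O1-C2 forms, giving `COC[C@@H:2]1[CH2:9][C:7](c2ccc([N+](=O)[O-])cc2)=[N:6][O:1]1`, with the methoxymethyl group on the ring carbon bonded to O1. On the path named substituted carbon at carbon, C7-C2 forms and O1-C9 forms, giving `COC[C@@H:2]1[CH2:9][O:1][N:6]=[C:7]1c1ccc([N+](=O)[O-])cc1`, with the methoxymethyl group on the ring carbon bonded to C7. Each path forms two bonds, and in each transition state the reacting atoms form a ring of five atoms. On both paths C7-N6 drops to a double bond and C9-C2 drops to a single bond.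

How should the two ends pair up? The forecaster reasoned that the terminal carbon C9 would carry the larger coefficient of the donor orbital. It thought that the nitro group would make C7 more electrophilic. The forecaster expected that C7 would prefer to bond to C9 and that O1 would then close onto C2. It reasoned that the aryl-bearing C7 would approach the unsubstituted C9 freely, and that the slim O1 could reach C2 as well. The forecaster expected that on the rival path the nitroaryl ring would be pushed against the methoxymethyl group, and that the developing bond from C7 to C2 would be weaker. The forecaster expected that the substituted carbon at oxygen path would have the lower barrier, and it also guessed the size of the gap.

Energies are given in electronic energy at ωB97M-V/def2-TZVP//B3LYP-D3(BJ)/def2-SVP in the gas phase, unless something else is named, and a barrier is counted from the separated molecules. Now the two barriers. The blind forecast that the substituted carbon at oxygen path would have the lower barrier holds: the barrier in electronic energy above the separated molecules at ωB97M-V/def2-TZVP//B3LYP-D3(BJ)/def2-SVP in the gas phase on the substituted carbon at oxygen path, 10.9 kcal/mol, is lower than that on the substituted carbon at carbon path, 14.0 kcal/mol. The blind forecast of 3.0 kcal/mol for the gap by which the substituted carbon at oxygen path would lie below the other, both barriers taken in electronic energy above the separated molecules at ωB97M-V/def2-TZVP//B3LYP-D3(BJ)/def2-SVP in the gas phase, came out 0.1 kcal/mol too small, which counts as a hit.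

The next question concerns the make-up of each transition state. For both of them, by bond order is meant the Wiberg bond order in the IAO basis, at B3LYP-D3(BJ)/def2-SVP. Take the path to the ring with the side chain beside O1: C7-C9 stands at 28% of its change in bond order at the transition state of the substituted carbon at oxygen path, and O1-C2 stands at 20% of its change in bond order. Over both new bonds, the two forming bonds have made 24% of their change in bond order on average. This path has a synchronicity of 0.83 at the transition state of the substituted carbon at oxygen path.

Now the path to the ring with the side chain beside C7. Here C7-C2 stands at 31% of its change in bond order at the transition state of the substituted carbon at carbon path, and O1-C9 stands at 26% of its change in bond order. For the pair, the two forming bonds have made 28% of their change in bond order on average. This path has a synchronicity of 0.92 at the transition state of the substituted carbon at carbon path.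

What sets the two transition states apart? Their place along the reaction comes first. The transition state is early in both paths. Next comes the mean share of bond change. The mean share of their change in bond order that the two forming bonds have made at the transition state of the substituted carbon at oxygen path, 24%, and that at the transition state of the substituted carbon at carbon path, 28%, are about the same. And the synchronicity? The synchronicity at the transition state of the substituted carbon at carbon path, 0.92, is larger than that at the transition state of the substituted carbon at oxygen path, 0.83.

That leaves the standing of the two paths against each other. The substituted carbon at oxygen path is favoured over the substituted carbon at carbon path, of the paths computed, and the barrier in electronic energy above the separated molecules at ωB97M-V/def2-TZVP//B3LYP-D3(BJ)/def2-SVP in the gas phase of the substituted carbon at carbon path lies 3.1 kcal/mol above that of the substituted carbon at oxygen path.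

What of the two products? They are isomers, with the same ring atoms in a different order around the side chain. The reaction energy in electronic energy between the separate, relaxed molecules of the two sides at ωB97M-V/def2-TZVP//B3LYP-D3(BJ)/def2-SVP in the gas phase on the substituted carbon at carbon path, -51.4 kcal/mol, is higher than that on the substituted carbon at oxygen path, -54.3 kcal/mol.

Last comes the same pair of barriers at the level of the geometries and frequencies. The barrier in electronic energy above the separated molecules at B3LYP-D3(BJ)/def2-SVP in the gas phase on the substituted carbon at carbon path, 9.4 kcal/mol, is higher than that on the substituted carbon at oxygen path, 6.0 kcal/mol.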